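The forecaster's first thought came from the drawn step: `Fc1[c:3](cc(cc1)-c1c(F)cc(cc1)N1C(=O)O[C@H](C1)CN)[O-:1].C[CH2:9][Br:6]>>c1(c[c:3]([O:1][CH2:9]C)c(F)cc1)-c1c(cc(N2C(O[C@H](C2)CN)=O)cc1)F.[Br-:6]`. The drawing shows a displacement of halide from an alkyl halide by an aryloxide. The forecaster pictured a backside attack of O1 on C9 with Br6 leaving from the opposite side.

What do the structures show? The substrate has two benzene rings joined by a single bond, each with one fluorine, and a five-membered ring that bears an aminomethyl group. O1 carries the negative charge on ring carbon C3, and in the bromoethane C9 carries Br6. O1-C9 forms, C9-Br6 breaks, and bromide is the second product.

How high should the barrier be? The forecaster reasoned that the charge of O1 spread into the ring and that the fluorine beside it drew density away. The forecaster judged this oxygen a weaker nucleophile than an alkoxide. The forecaster assumed that the methyl group on C9 would add to the barrier. Bromide was expected to leave readily, and the new carbon-oxygen bond should make the step release energy. The forecaster reasoned from these points to one figure for the barrier.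

How long should the two bonds be at the transition state? The forecaster inferred that the stabilised aryloxide would pull the transition state towards balance. C9-Br6 was expected to stretch clearly beyond its length in the reactant. O1-C9 was expected to remain long beside a finished ether bond. The forecaster argued that delocalised oxygen nucleophiles needed a fairly close approach before bromide departed. The forecaster concluded with one length for each bond.

Now the calculated height. Both geometries and energies were computed with OrbMol v2 (a neural network potential). The measure is gas-phase electronic energy, from the two partners' complex, except where stated. The computation shows a 13.0 kcal/mol barrier. The blind forecast of 16.0 kcal/mol for the barrier was 3.0 kcal/mol too high. The path began from one starting conformer.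

What does the saddle point look like? The charges and the Wiberg bond orders are those of GFN2-xTB. The substrate has given up charge at the saddle point, and the bromoethane has taken up charge at the saddle point. The aryloxide link shows a C3-O1 bond order of 1.35 in the transition state.

Take the new ether bond. The product has O1-C9 at 1.44 Å at the end of the path. The saddle point has an O1-C9 bond order of 0.32 at the transition state and O1-C9 at 2.08 Å at the saddle point. The guess of 2.00 Å for O1-C9 turned out 0.08 Å too short.

That leaves the bond to bromine. The reactant has C9-Br6 at 1.98 Å at the path's reactant end. The saddle point shows a C9-Br6 bond order of 0.54 at the transition state and C9-Br6 at 2.42 Å in the transition state. The forecast of 2.33 Å for C9-Br6 was 0.09 Å too short. The potential stands in for ωB97M-V with def2-TZVPD.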